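Which number is the barrier of this step, when one saddle point can be quoted in several ways?

Let us start with the drawing: `CS(=O)(=O)[N:6]=[N+:7]=[N-:2].C[C:5]#[C:1]C=O>>CS(=O)(=O)[n:6]1[n:7][n:2][c:5](C)[c:1]1C=O`. In the azide, N6 carries the sulfonyl group, N7 stands in the middle of the chain and N2 is the free end. In the alkyne, C1 carries the aldehyde group and C5 carries a methyl group. Two bonds form, N6-C1 and N2-C5. The product holds a five-membered ring.

The step drawn here, read from left to right, is a 1,3-dipolar cycloaddition of an azide to an alkyne.

The forecaster reasoned that both partners here should be activated. It expected the sulfonyl group to lower the acceptor level of the azide. It expected the aldehyde group to do the same for the alkyne. It thought the methyl group should raise the donor level of the alkyne a little. It reasoned that turning a triple bond and a high-energy azide into a ring with two new sigma bonds should run downhill. It expected the sulfonyl group on the ring nitrogen to temper that slightly.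

Now to the energies, with one convention first: energies are given in electronic energy at ωB97M-V/def2-TZVP//B3LYP-D3(BJ)/def2-SVP in the gas phase and a barrier is counted from the separated molecules, unless something else is named. The calculation finds a barrier of 19.0 kcal/mol above the separated molecules, in electronic energy at ωB97M-V/def2-TZVP//B3LYP-D3(BJ)/def2-SVP in the gas phase. The blind forecast of 18.0 kcal/mol for the barrier in electronic energy above the separated molecules at ωB97M-V/def2-TZVP//B3LYP-D3(BJ)/def2-SVP in the gas phase proved 1.0 kcal/mol too low, which counts as a hit.

The starting point is the first thing to vary. The two partners can also lie together as a complex, and that minimum is a second place to begin. This second start gives a barrier of 25.4 kcal/mol above the complex of the two partners, in electronic energy at ωB97M-V/def2-TZVP//B3LYP-D3(BJ)/def2-SVP in the gas phase. How far apart do the two starting points lie? Counted from the complex of the two partners the barrier in electronic energy at B3LYP-D3(BJ)/def2-SVP in the gas phase is 10.6 kcal/mol higher than counted from the separated molecules. The depth of the complex is no sharp number here: in a double-zeta basis close partners borrow each other's basis functions, and that lowers both the complex and the transition state by a few kcal/mol against the separated molecules.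

Next, keep the structures and change the level of theory. Level after level on the same structures (the saddle point and the minima on both sides, from B3LYP-D3(BJ)/def2-SVP), the barrier in electronic energy above the separated molecules in the gas phase reads 10.9 kcal/mol at B3LYP-D3(BJ)/def2-SVP, 15.4 kcal/mol at M06-2X/6-31G(d), 16.6 kcal/mol at PBE0-D3(BJ)/def2-TZVP, 18.3 kcal/mol at ωB97X-D/6-311+G(d,p) and 19.0 kcal/mol at ωB97M-V/def2-TZVP. Each level can also be set against the one that produced the geometry. In electronic energy in the gas phase, the change from B3LYP-D3(BJ)/def2-SVP to M06-2X/6-31G(d)//B3LYP-D3(BJ)/def2-SVP raises the barrier, counted from the separated molecules, by 4.5 kcal/mol, and in electronic energy in the gas phase, the change from B3LYP-D3(BJ)/def2-SVP to PBE0-D3(BJ)/def2-TZVP//B3LYP-D3(BJ)/def2-SVP raises the barrier, counted from the separated molecules, by 5.7 kcal/mol. With the remaining range of comparison, in electronic energy in the gas phase, the change from B3LYP-D3(BJ)/def2-SVP to ωB97X-D/6-311+G(d,p)//B3LYP-D3(BJ)/def2-SVP raises the barrier, counted from the separated molecules, by 7.4 kcal/mol.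

Two solvents enter last, each through two continuum models. With the first, at B3LYP-D3(BJ)/def2-SVP, in electronic energy, a conductor-like polarizable continuum model of acetonitrile in place of the gas phase raises the barrier, counted from the separated molecules, by 4.2 kcal/mol, and at B3LYP-D3(BJ)/def2-SVP, in electronic energy, the SMD (solvation model based on density) continuum model of acetonitrile in place of the gas phase raises the barrier, counted from the separated molecules, by 3.3 kcal/mol. With the second, at B3LYP-D3(BJ)/def2-SVP, in electronic energy, a conductor-like polarizable continuum model of toluene in place of the gas phase raises the barrier, counted from the separated molecules, by 2.3 kcal/mol, and at B3LYP-D3(BJ)/def2-SVP, in electronic energy, the SMD (solvation model based on density) continuum model of toluene in place of the gas phase raises the barrier, counted from the separated molecules, by 1.7 kcal/mol.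

Where does the step lead? The path ends with a reaction energy that comes to -56.8 kcal/mol between the minima at the two ends of the path, in electronic energy at ωB97M-V/def2-TZVP//B3LYP-D3(BJ)/def2-SVP in the gas phase. The same path shows a reaction energy that comes to -56.1 kcal/mol between the minima at the two ends of the path, in electronic energy at B3LYP-D3(BJ)/def2-SVP in the gas phase. The full step brings a reaction energy that comes to -65.0 kcal/mol between the separate, relaxed molecules of the two sides, in electronic energy at ωB97M-V/def2-TZVP//B3LYP-D3(BJ)/def2-SVP in the gas phase. The blind forecast of -58.0 kcal/mol for the reaction energy in electronic energy between the separate, relaxed molecules of the two sides at ωB97M-V/def2-TZVP//B3LYP-D3(BJ)/def2-SVP in the gas phase proved 7.0 kcal/mol too high.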